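The bonds that have to be made and broken, read from `COc1ccc(/[N:1]=[C:3](\C)[O:9][C:4](C)=O)cc1>>COc1ccc([N:1]([C:3](C)=[O:9])[C:4](C)=O)cc1`, are N1-C4 and O9-C4. The step drawn here, read from left to right, is a Mumm rearrangement. The reactant, `COc1ccc(/[N:1]=[C:3](\C)[O:9][C:4](C)=O)cc1`, is an acyclic isoimide. Its nitrogen N1 has two neighbours: a carbon of a benzene ring, through a single bond, and C3, through a double bond. The benzene ring carries a methoxy group para to N1. C3 bears a methyl group and O9, and O9 is singly bonded to C4 as well, forming a bridge between the two carbons. C4 is the carbonyl carbon of an acetyl group, with a methyl group and a doubly bonded oxygen. The two carbons differ in the reactant: C4 has its double bond to oxygen, and C3 has its double bond to N1. The product, `COc1ccc([N:1]([C:3](C)=[O:9])[C:4](C)=O)cc1`, is an imide. The new bond N1-C4 forms as O9-C4 breaks: C4 passes from O9 to N1. C3-O9 rises to a double bond, and O9 becomes the carbonyl oxygen on C3. C3-N1 drops to a single bond. N1 in the product has three neighbours, all of them carbon and all singly bonded: the ring carbon, C3 and C4. Each of C3 and C4 carries a methyl group and a doubly bonded oxygen, and two acetyl groups share N1. All energies are electronic energies in the gas phase; one set of geometries, optimised at B3LYP-D3(BJ)/def2-SVP, serves both levels; each reaction energy is taken between the reactant and the product, each at its lowest located minimum. This step's reaction energy reads -15.4 kcal/mol at B3LYP-D3(BJ)/def2-SVP and -13.3 kcal/mol at ωB97M-V/def2-TZVP; that is a shift of +2.1 kcal/mol. Over 155 counted steps of this class, the shift has its median at +2.3 kcal/mol; +1.5 kcal/mol to +3.1 kcal/mol holds eight of ten; this step, one of those counted, lies inside that span. On a further step of the class, the class's rule gives that step's reaction energy at ωB97M-V/def2-TZVP as the one at B3LYP-D3(BJ)/def2-SVP plus 2.3 kcal/mol, usually to within 0.8 kcal/mol (how far that span reaches from its median); that margin is on the change of level alone. For this step the rule yields -15.4 kcal/mol plus 2.3 kcal/mol, that is -13.1 kcal/mol; the calculation at ωB97M-V/def2-TZVP has -13.3 kcal/mol, 0.2 kcal/mol away, inside the margin; if the 2.3 kcal/mol is left out, the gap comes to 2.1 kcal/mol.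

How often such an estimate holds was counted on some computed cases of the class; for further cases it may hold less often.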